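What stands at the reactant end of the path, before any bond has started to change? Two separate molecules, written on the left of this arrow with their reacting atoms labelled: `COC(=O)[C:6](C#N)=[N+:3]=[N-:4].CC(=O)[C:2]#[CH:1]>>COC(=O)[C@@:6]1(C#N)[N:3]=[N:4][CH:1]=[C:2]1C(C)=O`.

The step drawn here, read from left to right, is a 1,3-dipolar cycloaddition of a diazo compound to an alkyne.

What does the diazo compound bring? Its labelled form is `COC(=O)[C:6](C#N)=[N+:3]=[N-:4]`. Three atoms in a chain do the work: C6, N3 and N4. C6 is drawn with a double bond to N3, and N3 with a double bond to N4. The formal positive charge sits on N3, the formal negative charge on N4. C6 bears no hydrogen. Its two other bonds go to the carbonyl carbon of a methyl ester group and to the carbon of a cyano group.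

What does the alkyne bring? Its labelled form is `CC(=O)[C:2]#[CH:1]`. C2 and C1 are joined by the triple bond. C1 is the terminal carbon and bears a hydrogen. C2 bears an acetyl group, bonded through its carbonyl carbon.

Which new bonds join the two molecules? Two bonds form. C6-C2 forms between the diazo carbon, with its ester and cyano groups, and the alkyne carbon that bears the acetyl group. N4-C1 forms between the terminal nitrogen and the alkyne carbon that bears the hydrogen.

What becomes of the bonds already present? No bond breaks outright. C6-N3 drops to a single bond. C2-C1 drops to a double bond. N3-N4 is drawn as a double bond on both sides of the arrow. The two formal charges of the diazo group are absent from the drawn product.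

What stands at the other end of the path? The product is `COC(=O)[C@@:6]1(C#N)[N:3]=[N:4][CH:1]=[C:2]1C(C)=O`. Its ring has five atoms, in the order C6, N3, N4, C1, C2. C6 has four single bonds, to N3, to C2, to the ester group and to the cyano group. C2 keeps its acetyl group and is double-bonded to C1, which keeps its hydrogen.

And what shape do the reacting atoms take on the way? At the saddle point, C6, N3, N4, C1 and C2 form a ring of five atoms.

A bond's progress is the share made of its change in Wiberg bond order from end to end of the path; the energies, electronic, in the gas phase, at B3LYP-D3(BJ)/def2-SVP, count from the complex of the two partners. The step has a barrier of 20.6 kcal/mol and a reaction energy of -33.1 kcal/mol. At the saddle point C6-C2 measures 2.31 Å (bond order 0.26) and N4-C1 measures 2.04 Å (bond order 0.39).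

On the mean the two forming bonds have come 31% of their way at the saddle point; the 233 steps of its class computed alike show a median of 27%, eight of ten between 23% and 30%: this step lies at the upper edge of that span, within a point of its end. Halved at the median of their reaction energies, -44.0 kcal/mol, these steps show a median of 25% at the saddle points of the more downhill half and of 28% in the other half: in this class the bonds have come less far at the saddle points of the more downhill steps; this step is of the less downhill half. Three classes, computed alike and ordered by their median reaction energies, each with that median and, behind it, the median of how far the bonds have come at its saddle points: this step's class, 233 steps: -44.0 kcal/mol, 27%; a propargyl Claisen-type [3,3]-sigmatropic rearrangement to an allene, 120 steps: -24.9 kcal/mol, 38%; a [2+2] cycloreversion of a beta-lactam to an alkene and an isocyanate, 34 steps: +13.8 kcal/mol, 66%. Within 4 points of the median of this step's class: there lie eight of ten or more of its steps, and so much a next step of the class has to allow for; less far the more downhill that next step is.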